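`C[C:3](=O)[O:6]/[CH:5]=[CH:8]\[CH:4]=[N:7]\c1cccc(Cl)c1`

An acetyl group sits on O6 and a chlorophenyl ring sits on N7 in the reaction as drawn, `C[C:3](=O)[O:6]/[CH:5]=[CH:8]\[CH:4]=[N:7]\c1cccc(Cl)c1>>C[C:3](=O)[N:7](c1cccc(Cl)c1)/[CH:4]=[CH:8]\[CH:5]=[O:6]`. As drawn, from left to right, this step is a 1,5-shift of an acyl group from oxygen to nitrogen. In the reactant, `C[C:3](=O)[O:6]/[CH:5]=[CH:8]\[CH:4]=[N:7]\c1cccc(Cl)c1`, O6 is the single-bonded oxygen of an enol ester, and it joins the carbonyl carbon C3 to the vinylic carbon C5. Besides O6, C3 carries a methyl group and a carbonyl oxygen. A chain of five atoms, O6, C5, C8, C4 and N7, links the two ends of the step. Each of its three carbons bears one hydrogen. C5 and C8 share a double bond, across which O6 and C4 are drawn cis. C4 and N7 share the double bond of an imine, and N7 bears the aromatic ring, whose chlorine stands meta to the ring carbon attached to nitrogen. In the product, `C[C:3](=O)[N:7](/[CH:4]=[CH:8]\[CH:5]=[O:6])c1cccc(Cl)c1`, N7 is the nitrogen of an amide and is bonded to three carbons: C3, C4 and that ring carbon. O6 is now the oxygen of an aldehyde, with C5 as its carbonyl carbon. C4 and C8 share a double bond, across which N7 and C5 are drawn cis. The new bond is N7-C3, and O6-C3 is lost. C5-O6 rises to a double bond, as does C4-C8. N7-C4 drops to a single bond, as does C8-C5. The energies are electronic, in the gas phase; the geometries come from B3LYP-D3(BJ)/def2-SVP and stay the same at both levels; each reaction energy is taken between the reactant and the product, each at its lowest located minimum. At B3LYP-D3(BJ)/def2-SVP this step's reaction energy is -1.5 kcal/mol; at B3LYP-D3(BJ)/def2-TZVP it is -0.8 kcal/mol: a shift of +0.7 kcal/mol. For this class (156 counted steps), the median shift is +1.5 kcal/mol and eight of ten fall between +0.6 kcal/mol and +2.4 kcal/mol; this step is among those counted and lies inside that span. With a further step of this class in hand, add 1.5 kcal/mol to the value at B3LYP-D3(BJ)/def2-SVP, and the result estimates that step's reaction energy at B3LYP-D3(BJ)/def2-TZVP, give or take 0.9 kcal/mol (how far that span reaches from its median); it is the shift's spread that the margin measures: how near either level comes to the true value is another matter. This step by the rule: -1.5 kcal/mol plus 1.5 kcal/mol comes to 0.0 kcal/mol; the value computed at B3LYP-D3(BJ)/def2-TZVP is -0.8 kcal/mol; the two values lie 0.8 kcal/mol apart, inside the margin.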